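Start with the drawing. In `CS[C:1](=[S:4])[O:8][c:2]1ccc(C(C)=O)cc1` the ring carbon C2 carries O8, O8 is joined to C1, and C1 holds S4 as a thiocarbonyl sulfur along with a methylthio group. On the ring, opposite C2, stands an acetyl group. In `CSC(=S)Oc1ccccc1` a hydrogen stands at that ring position, and nothing else differs. The step as drawn for the acetyl member is `CS[C:1](=[S:4])[O:8][c:2]1ccc(C(C)=O)cc1>>CS[C:1]([S:4][c:2]1ccc(C(C)=O)cc1)=[O:8]`. The ring carbon C2 trades its oxygen for sulfur: C2-S4 forms and C2-O8 breaks. Along the way O8-C1 rises to a double bond and C1-S4 drops to a single bond. The hydrogen member makes and breaks the same bonds. The acetyl group stands on no atom that gains or loses a bond, and on no neighbour of one: it sits across the ring from the carbon where the action is.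

That leaves plain questions. Does a group at that distance change the barrier? How far from C2 do S4 and O8 stand at the saddle point in each compound? Does the energy of the whole step change?

Now the ground rules for the energies: here the level is ωB97M-V/def2-TZVP//B3LYP-D3(BJ)/def2-SVP in the gas phase, energies are told in electronic energy and a barrier is measured from the reactant at its lowest located minimum, save where something else is named. On the barrier itself, from the hydrogen member to the acetyl member the barrier in electronic energy above the reactant at its lowest located minimum at ωB97M-V/def2-TZVP//B3LYP-D3(BJ)/def2-SVP in the gas phase goes down by 2.2 kcal/mol, from 41.9 kcal/mol to 39.7 kcal/mol.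

Next come the saddle points of the two compounds. The acetyl group sits on the ring of C2, and the bond to ask about next is the new one, from C2 to S4. C2-S4 at the transition state of the acetyl member, 2.28 Å, is shorter than that bond at the transition state of the hydrogen member, 2.32 Å. The bond that breaks starts from the same ring carbon. C2-O8 at the transition state of the acetyl member, 1.84 Å, is shorter than that bond at the transition state of the hydrogen member, 1.88 Å.

How evenly do the two bonds change in each compound? Bond orders are Wiberg bond orders in the IAO basis, at B3LYP-D3(BJ)/def2-SVP, and the two members are about the same in the share of its change in bond order that C2-S4 has made and the share of its change in bond order that C2-O8 has made, all at the transition state. Where does the saddle point stand on the way from reactant to product? In the calculation, the transition state is central in both members.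

The end of the step comes next: the reaction energy in electronic energy between the reactant and the product, each at its lowest located minimum at ωB97M-V/def2-TZVP//B3LYP-D3(BJ)/def2-SVP in the gas phase for the hydrogen member, -14.7 kcal/mol, and that for the acetyl member, -14.4 kcal/mol, are about the same. The two members also have a second pair of barriers: the barrier in electronic energy above the reactant at its lowest located minimum at B3LYP-D3(BJ)/def2-SVP in the gas phase for the acetyl member, 38.5 kcal/mol, is lower than that for the hydrogen member, 40.4 kcal/mol.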